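The forecaster's first thought on seeing the two structures would be a cycloaddition of a dipole to an alkyne. We draw them side by side on the board, `COC(=O)[C:7](C)=[N+:2]=[N-:6]` and `N#C[C:9]#[C:4]C#N`, and below them the ring they make, `COC(=O)[C@]1(C)N=NC(C#N)=C1C#N`. The forecaster reasoned that two cyano groups should make the alkyne electron poor and a willing partner for the diazo compound. It reasoned that the carbon end of the diazo unit should be the nucleophilic end, and that the ester should damp this somewhat. The forecaster thought the methyl group would give a little of it back. From there it expected unequal distances at the saddle point, with the carbon-carbon contact expected to be the tighter of the two. The forecaster argued that the reaction should be strongly exothermic, and that the transition state should therefore come early with both contacts still long. Counting from the complex of the two molecules, the forecaster expected that complex to be already stabilised by polar contact, and it guessed the barrier accordingly.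

Now we fix names before we go on: partner A is `COC(=O)[C:7](C)=[N+:2]=[N-:6]`, which bears N2, N6 and C7, and partner B is `N#C[C:9]#[C:4]C#N`, which bears C4 and C9. Reading the drawn structures, C7-C9 forms and N6-C4 forms, and the product ring as drawn has five members. C9-C4 drops to a double bond, and C7-N2 drops to a single bond. C7 ends up bearing the methyl group, the ester group and two ring neighbours, a stereocentre.

What does the saddle point look like? The reacting atoms form a ring of five atoms there, with the ester carbonyl group s-trans to the C7-N2 bond, and the vibrational analysis returns a single imaginary frequency of 384i cm-1. In the optimised structure we find C7-C9 at 2.19 Å at the transition state. The forecast of 2.25 Å for C7-C9 was 0.06 Å too long, which counts as a hit. For scale we write next to it C7-C9 at 1.51 Å at the product end of the path. Moving across the ring to the nitrogen end, we have N6-C4 at 2.29 Å at the transition state. On that contact, the forecast of 2.45 Å for N6-C4 was 0.16 Å too long. The closed ring has N6-C4 at 1.43 Å at the product end of the path.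

How far have the bonds come? A word on conventions here: charges are IAO charges and bond orders are Wiberg bond orders in the IAO basis, at B3LYP-D3(BJ)/def2-SVP. For the carbon-carbon contact, C7-C9 stands at 32% of its change in bond order at the transition state. For the other, N6-C4 stands at 23% of its change in bond order. We can also write that on average the two forming bonds stand at 28% of their change in bond order, and that along the path the bonds change in one stage. As for where the saddle point lies on the path, the blind forecast that the transition state would be early holds: the transition state is early.

Let us look at the orbitals of the two molecules before we turn to energies. The frontier levels say that the gap from the HOMO of partner B to the LUMO of partner A at B3LYP-D3(BJ)/def2-SVP, 7.3 eV, is larger than the gap from the HOMO of partner A to the LUMO of partner B at B3LYP-D3(BJ)/def2-SVP, 3.0 eV.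

Now the energies, and again the convention comes up front: energies are given in electronic energy with zero-point energy at ωB97M-V/def2-TZVP//B3LYP-D3(BJ)/def2-SVP in the gas phase, unless something else is named, and a barrier is counted from the complex of the two partners. What does it cost to bend each molecule into the shape it has at the saddle point? On that question, the electronic distortion energy of partner B at B3LYP-D3(BJ)/def2-SVP in the gas phase, 14.1 kcal/mol, is smaller than that of partner A, 16.5 kcal/mol. Beyond the saddle point the ring closes, and the calculation gives a reaction energy in electronic energy with zero-point energy between the minima at the two ends of the path at ωB97M-V/def2-TZVP//B3LYP-D3(BJ)/def2-SVP in the gas phase that comes to -42.3 kcal/mol.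

How high is the climb from the complex? We write down a 15.5 kcal/mol barrier in electronic energy with zero-point energy above the complex of the two partners at B3LYP-D3(BJ)/def2-SVP in the gas phase to begin with, on the level of the geometry itself. A second functional on the same geometry yields a 13.5 kcal/mol barrier in electronic energy with zero-point energy above the complex of the two partners at PBE0-D3(BJ)/def2-TZVP//B3LYP-D3(BJ)/def2-SVP in the gas phase. The value we keep on the board is a 15.0 kcal/mol barrier in electronic energy with zero-point energy above the complex of the two partners at ωB97M-V/def2-TZVP//B3LYP-D3(BJ)/def2-SVP in the gas phase. The blind forecast of 12.0 kcal/mol for the barrier in electronic energy with zero-point energy above the complex of the two partners at ωB97M-V/def2-TZVP//B3LYP-D3(BJ)/def2-SVP in the gas phase was 3.0 kcal/mol too low.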